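Look at `C=[C:3]=[CH:9][CH2:8][O:1]C>>C=[C:3]([O:1]C)[CH:9]=[CH2:8]` with me. What did the forecaster think on seeing these two structures? The forecaster pictured the methoxy oxygen bridging two carbons of the chain. To the forecaster, the transition state should be a small ring with the oxygen held between both carbons.

Before we go on with that reasoning, read the drawing yourself. In the reactant `C=[C:3]=[CH:9][CH2:8][O:1]C`, O1 is bonded to C8, the methylene carbon, and C8 is bonded to C9. C9 carries a double bond to C3, and C3 carries a second double bond to a terminal methylene group. In the product `C=[C:3]([O:1]C)[CH:9]=[CH2:8]`, O1 is bonded to C3. So O1-C3 forms and C8-O1 breaks. C9-C3 drops to a single bond, and C8-C9 rises to a double bond. The reacting atoms O1, C3, C9 and C8 form a ring of four atoms at the transition state.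

Now back to the forecaster. How high would the barrier be? The forecaster reasoned that an oxygen shifting over such a small ring would have poor orbital overlap. It reasoned that the two carbons are not close in the reactant, and that the perpendicular pi systems of the allene would make the approach of the oxygen to the central carbon awkward. A high barrier was therefore expected, of the kind the forecaster thought typical of forbidden four-centre rearrangements.

Where would the saddle point lie? The forecaster argued that the product should sit below the reactant, since a cumulated pair of double bonds would be traded for a conjugated pair next to the oxygen. The forecaster thought this would nudge the transition state toward the reactant, but it reasoned that a bridging oxygen would keep both partial carbon-oxygen bonds strongly stretched. The guessed verdict was a central transition state. As for the lengths, the forecaster expected the breaking bond to be slightly the shorter of the two.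

Bond orders (Wiberg, IAO basis) and IAO charges are ours, at B3LYP-D3(BJ)/def2-SVP on the geometries of the RGD1 data set. The saddle point and the energies are that set's own: electronic energies at B3LYP-D3/TZVP in the gas phase, each side as the set optimised it. The set assigned the saddle point to this reaction with a trained classifier, and it reports no path followed from it at a DFT level.

Take the geometry of the ring to begin with. What does the forming bond look like? The optimised saddle point has O1-C3 at 1.95 Å at the transition state. On that distance: the forecast of 2.05 Å for O1-C3 came out 0.10 Å too long, which counts as a hit. And the bond that breaks? The same structure shows C8-O1 at 1.96 Å. The forecast of 1.95 Å for C8-O1 came out 0.01 Å too short, which counts as a hit.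

Lengths are one view of the ring, and bond orders are another. Around the oxygen you find O1-C3 with a bond order of 0.44 and C8-O1 with a bond order of 0.49. In the carbon part of the ring you find C9-C3 with a bond order of 1.46 and C8-C9 with a bond order of 1.37. How far has each carbon-oxygen bond come? Expressed as shares, O1-C3 has made 42% of its change in bond order, and C8-O1 has made 50% of its change in bond order. For the pair, the two forming and breaking bonds have made 46% of their change in bond order on average. As to where that places the saddle point, the blind forecast that the transition state would be central holds: this is a central transition state.

That leaves the energies. What separates the two sides? The data set has a reaction energy that comes to -19.4 kcal/mol. For the way back you read a reverse barrier of 78.2 kcal/mol above the product. And in the forward direction? The calculation gives a barrier of 58.7 kcal/mol above the reactant. Set against this height, the blind forecast of 48.0 kcal/mol for the barrier came out 10.7 kcal/mol too low.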